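`Fc1cccc([C@@H:6]2[CH2:7][C@@H:3]3[CH:11]=[CH:9][C@H:10]2[CH:4]=[CH:5]3)c1>>Fc1cccc([CH:6]=[CH2:7])c1.[cH:3]1[cH:11][cH:9][cH:10][cH:4][cH:5]1`

`N#CC[C@@H:6]1[CH2:7][C@H:3]2[CH:11]=[CH:9][C@@H:10]1[CH:4]=[CH:5]2>>N#CC[CH:6]=[CH2:7].[cH:3]1[cH:11][cH:9][cH:10][cH:4][cH:5]1`

Read from left to right, both reactions drawn here are of one class: each is a retro-Diels-Alder loss of an alkene from a bicyclooctadiene to an arene.

The single change between the two structures is the group on C6: the 3-fluorophenyl member bears there a benzene ring with a fluorine atom meta to the point of attachment, and the cyanomethyl member bears a methylene carbon that carries a cyano group. The remaining skeleton is the same in both. Each reactant has two bridgehead carbons, C3 and C10, linked by three two-carbon bridges. In one bridge C11 and C9 are joined by a double bond, in the second C5 and C4 are joined by a double bond, and the third is saturated: the methylene carbon C7 is bonded to C3, and C6 is bonded to C7 and C10. In both reactions two bonds break, C3-C7 and C10-C6, and no new bond forms between atoms that were unbonded in the reactant. C6-C7 rises to a double bond. The varied group therefore stands directly on a reacting atom, C6. In the 3-fluorophenyl member the fluorine lies further off, on the attached ring, and in the cyanomethyl member the cyano group lies one carbon away from C6. The six atoms C3, C11, C9, C10, C4 and C5 end as the ring of benzene, the arene product of both reactions. The second product is the alkene of C6 and C7, which keeps the varied group on C6.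

A barrier means, for both members, the height above the reactant at its lowest located minimum; no structure is optimised anew in the solvent model: the geometries are the gas-phase ones; the numbers compared are electronic energies at B3LYP-D3(BJ)/def2-SVP; at 1.0 kcal/mol or less a gap counts as too close to call.

In the gas phase the calculation gives 23.6 kcal/mol for the 3-fluorophenyl member and 28.6 kcal/mol for the cyanomethyl member: the two lie 5.0 kcal/mol apart, and the 3-fluorophenyl member has the lower barrier.

For the 3-fluorophenyl member the barrier in a conductor-like polarizable continuum model of acetonitrile is 22.8 kcal/mol, for the cyanomethyl member it is 28.5 kcal/mol: the two lie 5.7 kcal/mol apart, and the 3-fluorophenyl member has the lower barrier.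

Set against the gas phase, the conductor-like model of acetonitrile moves the 3-fluorophenyl member's barrier by -0.8 kcal/mol and the cyanomethyl member's by -0.1 kcal/mol; with its sign, as the cyanomethyl member's barrier less the 3-fluorophenyl member's, the gap reads +5.0 kcal/mol and then +5.7 kcal/mol: a move of 0.7 kcal/mol.

Among 130 counted pairs that 110 reactions of the class form, the median size of a barrier's move is 0.6 kcal/mol, that of a gap's move 0.3 kcal/mol; 0.8 kcal/mol or less is the move of eight gaps in ten; of the 61 pairs whose gap is called in the gas phase, the order in the conductor-like model of acetonitrile is the same in 59, the reverse in none and too close to call in 2; the class's count takes in this pair too.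

For a further pair of this class, carry the gap over from the gas phase to the conductor-like model of acetonitrile unchanged and allow 0.8 kcal/mol, which covers eight cases of ten; the barriers themselves move at least twice as far: 0.6 kcal/mol in the median against 0.3 kcal/mol; how true the continuum model is lies outside these numbers.

The gap of this pair moves by 0.7 kcal/mol, which lies within the 0.8 kcal/mol that covers eight cases of ten; and the order stands: the lower barrier is the 3-fluorophenyl member's in the gas phase and in the conductor-like model of acetonitrile.

How often such an estimate holds was counted on some computed cases of the class; for further cases it may hold less often.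

On the same geometries the more reliable ωB97M-V/def2-TZVP gives gas-phase barriers of 31.8 kcal/mol for the 3-fluorophenyl member and 35.6 kcal/mol for the cyanomethyl member.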